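The reaction as drawn is `c1ccc(-c2ccc[c:8]([N+:5]#[C-:7])c2)cc1>>c1ccc(-c2ccc[c:8]([C:7]#[N:5])c2)cc1`. On the left stands a benzene ring with a phenyl group on one of its carbons. C8 belongs to that same ring, and one ring carbon lies between C8 and the carbon that holds the phenyl group, so the two substituents are meta to each other. C8 bears the isocyano group through its nitrogen: N5 sits on C8 with a formal positive charge, and C7 stands at the outer end with a formal negative charge, joined to N5 by a triple bond. On the right the same ring holds the cyano group through its carbon: C7 sits on C8, N5 stands at the outer end, and neither atom carries a formal charge.

As drawn, from left to right, this step is a rearrangement of an isocyanide to a nitrile.

What has to change can be read off the two drawings. C8-C7 forms and C8-N5 breaks. The triple bond inside the group is drawn on both sides, and the bond to the phenyl group is drawn on both sides too. On C8 the two ends of the group have changed places.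

What does the path look like between these two structures? The answer needs two conventions. Along this path, energies are given in electronic energy at B3LYP-D3(BJ)/def2-SVP in the gas phase, unless something else is named, and a barrier is counted from the minimum at the reactant end of the path. The bond orders are of Wiberg's kind, in the IAO basis. The atoms to look at are C8 and its two partners, N5 and C7. 1% into the stretch of the path in which the bonds change, the electronic energy at B3LYP-D3(BJ)/def2-SVP in the gas phase stands at 18.3 kcal/mol above the minimum at the reactant end of the path; C8-C7 is 2.29 Å long (bond order 0.05), C8-N5 is 1.42 Å long (0.97).

How many stages does the path pass through? In the calculation, the path has a single stage.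

How high is the top of that path? The climb comes out as a 42.2 kcal/mol barrier in electronic energy above the minimum at the reactant end of the path at B3LYP-D3(BJ)/def2-SVP in the gas phase, and beside it stands a 37.2 kcal/mol barrier in electronic energy above the minimum at the reactant end of the path at ωB97M-V/def2-TZVP//B3LYP-D3(BJ)/def2-SVP in the gas phase.

Where does that top lie within the stretch in which the bonds change? The transition state comes at 63% of the stretch of the path in which the bonds change, and judged by how far the bond changes have come, the transition state is late.

Where along the stretch does each of the two bonds reach the middle of its change? C8-C7 reaches half of its change at 54% of the stretch of the path in which the bonds change, and C8-N5 reaches half of its change at 57% of that stretch.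

What do the three atoms look like beyond the transition state? The next place to look lies close to the far edge of the stretch, and the eye goes again to C8, N5 and C7. 97% into the stretch of the path in which the bonds change, the electronic energy at B3LYP-D3(BJ)/def2-SVP in the gas phase stands at 22.2 kcal/mol above the minimum at the reactant end of the path; C8-C7 is 1.49 Å long (bond order 0.99), C8-N5 is 2.21 Å long (0.06).

At 97% of that stretch the path is not yet at its end: the energy there lies 41.4 kcal/mol above the minimum at the product end of the path. The calculation gives a reaction energy of -19.2 kcal/mol in electronic energy between the minima at the two ends of the path at B3LYP-D3(BJ)/def2-SVP in the gas phase.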